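Both reactions start from the same molecule, `[CH2:9]=[N+:8]=[N-:1]`, and both add it across a terminal carbon-carbon triple bond. The reaction as drawn for one of the pair is `[CH2:9]=[N+:8]=[N-:1].C[Si](C)(C)C[C:7]#[CH:6]>>C[Si](C)(C)C[C:7]1=[CH:6][CH2:9][N:8]=[N:1]1`. Two bonds form in the same step, C9-C6 and N1-C7, while C9-N8 drops to a single bond and C6-C7 drops from a triple to a double bond. The product ring has five atoms: C7, C6, C9, N8 and N1. All of that is shared.

The one change is the group on C7. In `C[Si](C)(C)C[C:7]#[CH:6]` that group is (trimethylsilyl)methyl, with a methylene carbon attached to C7 and the silicon one atom further out. In `CCO[C:7]#[CH:6]` it is ethoxy, with oxygen attached directly to C7. The change therefore sits right on an atom that gains a bond, and one atom away from C6, which gains the other.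

As a chemist choosing between these two alkynes, I have three questions. What does the swap do to the barrier? What happens at the transition state? Where does each reaction end?

The setting, unless another is named: electronic energy, ωB97M-V/def2-TZVP//B3LYP-D3(BJ)/def2-SVP, the gas phase, with a barrier measured from the separated molecules. For the swap itself, going from the ethoxy member to the (trimethylsilyl)methyl member lowers the barrier in electronic energy above the separated molecules at ωB97M-V/def2-TZVP//B3LYP-D3(BJ)/def2-SVP in the gas phase by 1.1 kcal/mol, from 18.2 kcal/mol to 17.1 kcal/mol.

Now the transition states, one member beside the other. The group stands on C7. The bond to look at is N1-C7, then C9-C6, one atom along. How far has each come, and how evenly do the two grow? The bond orders are of Wiberg's kind, in the IAO basis, at B3LYP-D3(BJ)/def2-SVP. On timing along the path, the transition state is early in both members. Bond by bond, the two members are about the same in the mean share of their change in bond order that the two forming bonds have made, the share of its change in bond order that C9-C6 has made, the share of its change in bond order that N1-C7 has made and the synchronicity, all at the transition state.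

Then the end of the step, where the two ring products are set side by side: the reaction energy in electronic energy between the separate, relaxed molecules of the two sides at ωB97M-V/def2-TZVP//B3LYP-D3(BJ)/def2-SVP in the gas phase for the ethoxy member, -66.0 kcal/mol, is lower than that for the (trimethylsilyl)methyl member, -56.8 kcal/mol. A final look at the barriers: the barrier in electronic energy above the separated molecules at B3LYP-D3(BJ)/def2-SVP in the gas phase for the ethoxy member, 14.0 kcal/mol, and that for the (trimethylsilyl)methyl member, 13.5 kcal/mol, are about the same.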